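Methyl groups sit on three of the four reacting atoms and two amino groups on the fourth in the step `C/[N:1]=[C:5](\C)[C:9](C)=[C:4](N)N>>C[N:1]1[C:4](N)(N)[C:9](C)=[C:5]1C`. On the left, N1 bears its methyl group and stands double-bonded to C5. C5 bears the second methyl group and is singly bonded to C9. C9 bears the third methyl group and stands double-bonded to C4, which holds both amino groups. Along the chain N1, C5, C9, C4 the drawing therefore alternates double, single, double. On the right, the two ends of that chain are bonded to each other. The product as drawn contains a four-membered ring of one nitrogen and three carbons. Both amino groups remain on C4, which now has no double bond, and each methyl group remains on its atom. C4-N1 is the one new bond, and no bond is marked as breaking. C4-C9 drops to a single bond, C5-C9 rises to a double bond and C5-N1 drops to a single bond. At the transition state the reacting atoms form a ring of four atoms.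

What one would expect from these structures alone can be taken from a blind forecast. The forecaster pictured the step as a four-electron electrocyclic closure that would twist the ends of the chain. The forecaster reasoned that the two amino groups would push electron density through C9 toward N1 and ease that twisting. The forecaster argued that the four-membered ring would cost energy along the whole path. The forecaster judged the height of the barrier by weighing these two effects. The forecaster expected the conjugation of the chain to be lost as C4 became a saturated carbon in the ring. The forecaster concluded that the transition state should be late because the closure would be endothermic and the twisting would come before the new bond. The forecaster expected one passage over a single saddle with no intermediate.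

The account that follows concerns this one path and claims nothing beyond it. Two conventions apply from here on: unless something else is named, an energy here is an electronic energy at B3LYP-D3(BJ)/def2-SVP in the gas phase, and a barrier is counted from the minimum at the reactant end of the path, and the bond orders are of Wiberg's kind, in the IAO basis. The quantity to follow is the distance between the two ends of the chain, read with its bond order and with the energy at the same place on the path.

26% into the stretch of the path in which the bonds change, the electronic energy at B3LYP-D3(BJ)/def2-SVP in the gas phase stands at 35.3 kcal/mol above the minimum at the reactant end of the path; C4-N1 is 2.32 Å long (bond order 0.17).

Where along this stretch does the transition state lie? The transition state comes at 52% of the stretch of the path in which the bonds change. The calculation places the saddle point at a barrier of 37.4 kcal/mol in electronic energy above the minimum at the reactant end of the path at B3LYP-D3(BJ)/def2-SVP in the gas phase. Beside it stands a barrier of 36.4 kcal/mol in electronic energy above the minimum at the reactant end of the path at ωB97M-V/def2-TZVP//B3LYP-D3(BJ)/def2-SVP in the gas phase. On the height, the blind forecast of 38.0 kcal/mol for the barrier in electronic energy above the minimum at the reactant end of the path at B3LYP-D3(BJ)/def2-SVP in the gas phase was 0.6 kcal/mol too high, which counts as a hit.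

One further measure of position concerns the new bond itself. C4-N1 reaches half of its change at 61% of the stretch of the path in which the bonds change. As for where the saddle stands, the blind forecast that the transition state would be late does not hold: judged by how far the bond changes have come, the transition state is early. Regarding the course of the bond changes, the forecast that the path would run in one stage holds: along the path the bonds change in one stage.

The same distance is worth reading once more on the far side of the saddle. 76% into the stretch of the path in which the bonds change, the electronic energy at B3LYP-D3(BJ)/def2-SVP in the gas phase stands at 34.7 kcal/mol above the minimum at the reactant end of the path; C4-N1 is 1.84 Å long (bond order 0.62). At 76% of that stretch the path is not yet at its end: the energy there lies 7.5 kcal/mol above the minimum at the product end of the path. For the whole step the calculation arrives at a reaction energy in electronic energy between the minima at the two ends of the path at B3LYP-D3(BJ)/def2-SVP in the gas phase that comes to 27.2 kcal/mol.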